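The question is which bonds change in the step `CO[C:1]1=[C:7](OC)[C@@H:2](C2CC2)[C:6]1=O>>CO[C:1](/[C:7](OC)=[CH:2]\C1CC1)=[C:6]=O` and how high its barrier is.

Start with the groups on the ring. The reactant is a four-membered carbocycle made of C1, C7, C2 and C6. C1 and C7 are joined by the ring double bond, and each of them carries a methoxy group. C6 is the carbonyl carbon, bonded in the ring to C1 and to C2. C2 is the saturated ring carbon: it bears one hydrogen and a cyclopropyl group, and it is a stereocentre as drawn. So C6 has a methoxy-bearing alkene carbon on one side and the cyclopropyl-bearing carbon on the other.

Now read across the arrow. The product is an open chain, and the cyclopropyl ring stands intact in it. The C6-C2 bond breaks, and that opens the ring. No bond forms between atoms that were unbonded in the reactant. C6-C1 rises to a double bond, so C6 now has two double bonds, one to its oxygen and one to C1: a ketene unit. C7-C2 rises to a double bond, and C1-C7 drops to a single bond. The reactant as drawn has two double bonds, and the product has three. Both methoxy groups stay on their carbons, and C2 keeps its hydrogen and its cyclopropyl group. The stereocentre at C2 is gone, and the drawn C7-C2 double bond places the cyclopropyl group on the same side as C1. All four bond changes belong to one step, with one saddle point between the two minima.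

Energies are electronic, at B3LYP-D3(BJ)/def2-SVP; the barrier is counted from the minimum at the reactant end of the path; each number in a solvent rests on single points at the gas-phase geometries and is set against the gas phase; 0.5 kcal/mol or less counts as about the same. In the calculation, this ring opening has a barrier of 29.4 kcal/mol in the gas phase. For acetonitrile, the conductor-like model raises the barrier by 1.3 kcal/mol; SMD raises it by 1.5 kcal/mol. For toluene, the conductor-like model raises the barrier by 0.7 kcal/mol; SMD raises it by 1.0 kcal/mol. Acetonitrile leaves the barrier 0.6 kcal/mol above where toluene leaves it, both in the conductor-like model. Charges are IAO charges. The labelled atoms are the ring carbons as drawn, C1, C7, C2 and C6, where C6-C2 breaks, C6-C1 and C7-C2 rise to double bonds, and C1-C7 drops to a single bond. At the transition state the labelled atoms bear about as much charge, signs aside, as at the reactant end of the path. Of every 100 steps computed alike whose labelled atoms bear about as much charge, signs aside, at the transition state, acetonitrile in the conductor-like model lowers the barrier in 51, leaves it about the same in 33 and raises it in 16: this step is one of the 16 with the higher barrier; in SMD acetonitrile raises this step's barrier.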